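`C/[CH:3]=[CH:1]/[CH:6]=[CH:7]/Cl.FC(F)(F)[CH:2]=[O:8]`

Which groups sit at the reacting atoms? The diene `C/[CH:3]=[CH:1]/[CH:6]=[CH:7]/Cl` carries a methyl group on C3 and a chlorine on C7, its two ends. Each aldehyde brings C2 and O8 to those ends. On C2 stands the group that is varied: a trifluoromethyl group in `[O:8]=[CH:2]C(F)(F)F`, a methyl group in `C[CH:2]=[O:8]`. The two new bonds are C3-C2 and C7-O8, and C1-C6 rises to a double bond, while C3-C1, C6-C7 and C2-O8 drop to single bonds. The product `C[C@H]1C=C[C@@H](Cl)O[C@H]1C(F)(F)F` has a ring of six atoms. The change sits directly on an atom that gains a bond, and nothing else differs between the two reactions.

What should that group do to the barrier? The forecaster reasoned that an aldehyde would be a reluctant partner in this cycloaddition. It thought that anything making C2 more electrophilic should speed the reaction. A trifluoromethyl group on C2 was expected to withdraw electron density strongly and to help O8 carry a developing negative charge. A methyl group on C2 would do the opposite, donating weakly into the carbonyl. The forecaster judged that this electronic activation would decide the matter. It expected the trifluoromethyl member to have the lower barrier, and it guessed a figure for the gap between the two.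

Barriers are counted from the separated molecules; unless something else is named they are given in electronic energy, in the gas phase, at ωB97M-V/def2-TZVP//B3LYP-D3(BJ)/def2-SVP. The blind forecast that the trifluoromethyl member would have the lower barrier holds: the barrier in electronic energy above the separated molecules at ωB97M-V/def2-TZVP//B3LYP-D3(BJ)/def2-SVP in the gas phase for the methyl member, 26.4 kcal/mol, is higher than that for the trifluoromethyl member, 17.3 kcal/mol. On the size of the gap, the blind forecast of 7.0 kcal/mol for the gap by which the trifluoromethyl member would lie below the other, both barriers taken in electronic energy above the separated molecules at ωB97M-V/def2-TZVP//B3LYP-D3(BJ)/def2-SVP in the gas phase, came out 2.1 kcal/mol too small. Set member against member, the barrier in electronic energy above the separated molecules at ωB97M-V/def2-TZVP//B3LYP-D3(BJ)/def2-SVP in the gas phase of the trifluoromethyl member lies 9.1 kcal/mol below that of the methyl member.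

Bond orders are Wiberg bond orders in the IAO basis and charges are IAO charges, at B3LYP-D3(BJ)/def2-SVP. How far has C3-C2, the bond on the varied atom, come at each transition state? The two members are about the same in the share of its change in bond order that C3-C2 has made, the charge on C3, the charge on C7 and the charge on O8, all at the transition state.

What of C7-O8, the bond on the oxygen of the same carbonyl? C7-O8 has made 28% of its change in bond order at the transition state of the trifluoromethyl member, while C7-O8 has made 33% of its change in bond order at the transition state of the methyl member. Each member's two new bonds can now be placed in order. C3-C2 is further along than C7-O8 at the transition state of the trifluoromethyl member, and C3-C2 is further along than C7-O8 at the transition state of the methyl member.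

Which charge is still open? It is the one on the atom that carries the group. The charge on C2 at the transition state of the methyl member, 0.17 e, is more positive than that at the transition state of the trifluoromethyl member, 0.11 e.

Where does each step end, once the ring is closed? The reaction energy in electronic energy between the separate, relaxed molecules of the two sides at ωB97M-V/def2-TZVP//B3LYP-D3(BJ)/def2-SVP in the gas phase for the trifluoromethyl member, -32.9 kcal/mol, is lower than that for the methyl member, -27.2 kcal/mol.

One question remains: how do the two barriers stand at the level of the geometries? The barrier in electronic energy above the separated molecules at B3LYP-D3(BJ)/def2-SVP in the gas phase for the methyl member, 21.9 kcal/mol, is higher than that for the trifluoromethyl member, 11.6 kcal/mol.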